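Which bonds have to be made and broken here? You read them off the labels of this reaction: `Fc1cc(F)cc([C:7](=[O:3])[N-:4][N+:6]#[C:8]c2ccccc2)c1>>Fc1cc(F)cc(-[c:7]2[o:3][c:8](-c3ccccc3)[n:6][n:4]2)c1`. As drawn, from left to right, this step is a ring closure of an N-acyl nitrile imine to a 1,3,4-oxadiazole.

Take the reactant atom by atom. C7 is a carbonyl carbon: it holds a double bond to O3, a single bond to N4, and a phenyl ring with a fluorine atom on both positions meta to C7. N4 bears a formal negative charge and is joined to N6. N6 bears a formal positive charge and holds a triple bond to C8. C8 carries an unsubstituted phenyl ring. So you have an open chain of five atoms, O3, C7, N4, N6, C8, with oxygen at one end and carbon at the other, and the two formal charges stand on neighbouring nitrogens.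

What joins the two ends? C8-O3 forms, and that is the one new connection between atoms. Which bond is lost? None outright: every link of the chain stays in place, and three bonds change their order. C7-O3 drops to a single bond. N4-C7 rises to a double bond. C8-N6 goes from the triple bond of the reactant to a double bond. No hydrogen moves anywhere in this step, and neither phenyl ring has a bond among these changes.

The product is a neutral five-membered ring of one oxygen, two nitrogens and two carbons, with both formal charges gone; ring carbon C7 now bears the difluorophenyl group and ring carbon C8 the phenyl ring.

Electronic energies in the gas phase, barriers from the reactant at its lowest located minimum; both levels on geometries from B3LYP-D3(BJ)/def2-SVP. At B3LYP-D3(BJ)/def2-SVP this step's barrier is 6.8 kcal/mol, at B3LYP-D3(BJ)/def2-TZVP 6.7 kcal/mol: a move by -0.1 kcal/mol. Eight of ten of the 97 steps of its class computed alike show a move between -0.9 kcal/mol and -0.1 kcal/mol, with a median of -0.2 kcal/mol: this step lies at the upper edge of that span. A small median move, -0.2 kcal/mol: what counts on a next step of this class computed alike is the allowance, 0.7 kcal/mol around the barrier at B3LYP-D3(BJ)/def2-SVP with the median added: it held in eight of ten or more of these steps. This step's own sum, 6.6 kcal/mol, misses its barrier at B3LYP-D3(BJ)/def2-TZVP by 0.1 kcal/mol: within the allowance; taken as it is, the barrier at B3LYP-D3(BJ)/def2-SVP misses that at B3LYP-D3(BJ)/def2-TZVP by 0.1 kcal/mol; this step is itself among the 97 steps counted.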